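`CS(=O)(=O)[N:3]=[N+:8]=[N-:5].CS[C:2]#[CH:7]`

A methylsulfonyl group sits on N3 at one end of the azide, and a methylthio group sits on C2 of the alkyne. The other alkyne carbon, C7, carries a hydrogen. The reaction as drawn is `CS(=O)(=O)[N:3]=[N+:8]=[N-:5].CS[C:2]#[CH:7]>>CS[c:2]1[n:3](S(C)(=O)=O)[n:8][n:5][cH:7]1`. Two bonds form: N3-C2 and N5-C7.

The step drawn here, read from left to right, is a 1,3-dipolar cycloaddition of an azide to an alkyne.

What might the structures lead one to expect? The forecaster reasoned that the sulfonyl group would make the azide a reactive, electrophilic dipole. It reasoned that the methylthio group would raise the donor orbital of the alkyne and concentrate density on C7. That pairing should give a barrier below that of an unactivated azide with a plain alkyne. The forecaster mistook N3 for the electrophilic site, which in an azide is the terminal nitrogen, here N5, and argued that C7 should be the nucleophilic one. It reasoned from that mistake that the drawn path would pair mismatched ends, and added that the path would set the sulfonyl group beside the methylthio group. On that reasoning, both effects should push this barrier above the best one available.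

And the energy released? The forecaster reasoned that one pi bond of the alkyne and one of the azide would be traded for two new sigma bonds and a stabilised ring. It expected a strongly downhill step. The forecaster assumed that the groups would change this energy only slightly.

How high is the saddle point? In what follows, energies are given in electronic energy at ωB97M-V/def2-TZVP//B3LYP-D3(BJ)/def2-SVP in the gas phase and a barrier is counted from the separated molecules, unless something else is named. The calculation finds an 18.2 kcal/mol barrier in electronic energy above the separated molecules at ωB97M-V/def2-TZVP//B3LYP-D3(BJ)/def2-SVP in the gas phase. The blind forecast of 23.0 kcal/mol for the barrier in electronic energy above the separated molecules at ωB97M-V/def2-TZVP//B3LYP-D3(BJ)/def2-SVP in the gas phase lies 4.8 kcal/mol over the calculated value.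

Does the kind of energy matter? With zero-point energy included, the same saddle point shows a 19.0 kcal/mol barrier in electronic energy with zero-point energy above the separated molecules at ωB97M-V/def2-TZVP//B3LYP-D3(BJ)/def2-SVP in the gas phase. Enthalpy gives an 18.5 kcal/mol barrier in enthalpy above the separated molecules at ωB97M-V/def2-TZVP//B3LYP-D3(BJ)/def2-SVP in the gas phase. Free energy comes next, with a 31.6 kcal/mol barrier in free energy (harmonic, 1 atm) above the separated molecules at ωB97M-V/def2-TZVP//B3LYP-D3(BJ)/def2-SVP in the gas phase. At B3LYP-D3(BJ)/def2-SVP in the gas phase, free energy (harmonic, 1 atm) in place of electronic energy raises the barrier, counted from the separated molecules, by 13.4 kcal/mol.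

The treatment of low modes after Grimme gives each vibration an entropy between that of a harmonic oscillator and that of a free rotor, closer to the rotor the softer the vibration, while zero-point energy and enthalpy stay harmonic. This treatment yields a 32.2 kcal/mol barrier in free energy (low modes after Grimme, 1 atm) above the separated molecules at ωB97M-V/def2-TZVP//B3LYP-D3(BJ)/def2-SVP in the gas phase. Changing the standard state gives a 29.7 kcal/mol barrier in free energy (harmonic, 1 M) above the separated molecules at ωB97M-V/def2-TZVP//B3LYP-D3(BJ)/def2-SVP in the gas phase and, with the low modes treated this way, a 30.3 kcal/mol barrier in free energy (low modes after Grimme, 1 M) above the separated molecules at ωB97M-V/def2-TZVP//B3LYP-D3(BJ)/def2-SVP in the gas phase.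

From where is the barrier counted? The other zero gives a 23.4 kcal/mol barrier in electronic energy above the complex of the two partners at ωB97M-V/def2-TZVP//B3LYP-D3(BJ)/def2-SVP in the gas phase. In free energy, the same zero gives a 25.7 kcal/mol barrier in free energy (harmonic, 1 atm) above the complex of the two partners at ωB97M-V/def2-TZVP//B3LYP-D3(BJ)/def2-SVP in the gas phase. Counted from the complex of the two partners the barrier in electronic energy at B3LYP-D3(BJ)/def2-SVP in the gas phase is 9.4 kcal/mol higher than counted from the separated molecules. The depth of the complex is no sharp number here: in a double-zeta basis close partners borrow each other's basis functions, and that lowers both the complex and the transition state by a few kcal/mol against the separated molecules.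

Where does the step lead? The step ends on a -57.2 kcal/mol reaction energy in electronic energy between the minima at the two ends of the path at B3LYP-D3(BJ)/def2-SVP in the gas phase. The calculation also gives a -58.1 kcal/mol reaction energy in electronic energy between the minima at the two ends of the path at ωB97M-V/def2-TZVP//B3LYP-D3(BJ)/def2-SVP in the gas phase. Beside it stands a -63.3 kcal/mol reaction energy in electronic energy between the separate, relaxed molecules of the two sides at ωB97M-V/def2-TZVP//B3LYP-D3(BJ)/def2-SVP in the gas phase. The blind forecast of -65.0 kcal/mol for the reaction energy in electronic energy between the separate, relaxed molecules of the two sides at ωB97M-V/def2-TZVP//B3LYP-D3(BJ)/def2-SVP in the gas phase lies 1.7 kcal/mol under the calculated value and counts as a hit.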